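Take the bonds that have to be made and broken in `COc1cccc([C:1]([CH:4]=[CH2:3])=[N+:8]=[N-:7])c1>>COc1cccc([C:1]2=[CH:4][CH2:3][N:7]=[N:8]2)c1`. As drawn, from left to right, this step is a 1,5-electrocyclisation of a vinyldiazo compound to a 3H-pyrazole. You are looking for one new bond, and it is C3-N7. Is anything broken outright? As drawn, no: every pair of atoms joined in the reactant stays joined in the product. C3-C4 and C1-N8 each drop to a single bond, and C4-C1 rises to a double bond. N8-N7 is drawn as a double bond on both sides of the arrow.

What is the starting molecule? It is a vinyldiazo compound, and C1 carries all three of its parts: the diazo unit through N8, the vinyl group through C4, and an aryl ring. The diazo unit is a chain of two nitrogens, with the formal plus charge on N8 and the formal minus charge on the terminal atom, N7. The vinyl group ends in C3, a methylene end with two hydrogens, and C4 bears one hydrogen. The aryl ring is a phenyl ring with a methoxy group meta to C1, and no bond in it changes.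

Where do the reacting ends lie? Read along the chain C3, C4, C1, N8, N7: it has five atoms, and C3 and N7 are its two ends, so the new bond joins one end to the other.

And what do you have in the product? A five-membered ring of C1, C4, C3, N7 and N8, with no formal charges. C3 now bears N7 and keeps its two hydrogens, and the aryl ring stays on C1.

Counted from the reactant at its lowest located minimum: electronic energies, gas phase, geometries from B3LYP-D3(BJ)/def2-SVP throughout. The barrier of this step: 23.9 kcal/mol at B3LYP-D3(BJ)/def2-SVP; 24.7 kcal/mol at ωB97M-V/def2-TZVP; the move, +0.8 kcal/mol. For that change the class's median is +0.5 kcal/mol over 54 steps computed alike; eight of ten lie between -0.5 kcal/mol and +1.0 kcal/mol; this step lies inside that span. A small median move, +0.5 kcal/mol: on a next step of this class computed alike allow for 1.0 kcal/mol around the barrier at B3LYP-D3(BJ)/def2-SVP with the median added: so near the sum came to the barrier at ωB97M-V/def2-TZVP in eight of ten or more of these steps. For this step too the sum came within the allowance: 24.4 kcal/mol, 0.3 kcal/mol from its barrier at ωB97M-V/def2-TZVP.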